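Frontier orbital energies are the entry point to the step `Clc1ccc([C:5]#[CH:9])cc1.Cl[B:3](Cl)[Cl:8]>>Clc1ccc(/[C:5](=[CH:9]/[Cl:8])[B:3](Cl)Cl)cc1`, in which partner A is `[CH:9]#[C:5]c1ccc(Cl)cc1`, which bears C5 and C9, and partner B is `Cl[B:3](Cl)[Cl:8]`, which bears B3 and Cl8. As drawn, from left to right, this step is a haloboration of an alkyne, boron and the halogen adding to one side over four centres. Which partner gives electrons to which? The calculation places the HOMO of partner A at -6.5 eV at B3LYP-D3(BJ)/def2-SVP and the LUMO of partner B at -1.5 eV at B3LYP-D3(BJ)/def2-SVP. The reverse pairing has the HOMO of partner B at -8.6 eV at B3LYP-D3(BJ)/def2-SVP and the LUMO of partner A at -1.3 eV at B3LYP-D3(BJ)/def2-SVP. The gap from the HOMO of partner A to the LUMO of partner B at B3LYP-D3(BJ)/def2-SVP, 5.0 eV, is smaller than the gap from the HOMO of partner B to the LUMO of partner A at B3LYP-D3(BJ)/def2-SVP, 7.2 eV.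

The drawn structures name the bonds at stake. C5 carries the chlorinated benzene ring and C9 carries the terminal hydrogen, while B3 bears three chlorine atoms, of which Cl8 is the one that moves. Two bonds form, C5-B3 and C9-Cl8, and one breaks, B3-Cl8. C5-C9 is drawn triple on the left and double on the right. Does charge pass from partner A to partner B? Do the three bonds change at one pace? How far has each come at the saddle point, and what does it cost to get there?

For these questions, the charges are IAO charges and the bond orders are of Wiberg's kind, in the IAO basis, at B3LYP-D3(BJ)/def2-SVP. Partner A has given up 0.31 e of charge at the transition state. C9 shows a charge of -0.22 e on C9 at the reactant end of the path and then a charge of 0.01 e on C9 at the transition state. Cl8 shows a charge of -0.04 e on Cl8 at the reactant end of the path and then a charge of -0.14 e on Cl8 at the transition state.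

Geometry comes next. The path opens with B3-Cl8 measuring 1.75 Å at the reactant end of the path. The saddle point, with a single imaginary frequency of 225i cm-1, shows 1.73 Å for C5-B3 and 2.43 Å for C9-Cl8 and 1.92 Å for B3-Cl8 at the transition state. How far does that put each bond? C5-B3 stands at 65% of its change in bond order, C9-Cl8 stands at 23% of its change in bond order, and B3-Cl8 stands at 33% of its change in bond order. On average the three forming and breaking bonds stand at 41% of their change in bond order, and the saddle point is central. As for the sequence, along the path C5-B3 changes before C9-Cl8, and along the path C5-B3 changes before B3-Cl8. Along the path C9-Cl8 and B3-Cl8 change together. The path has a single stage. Which of the two new bonds has come further? At the transition state, C5-B3 is further along than C9-Cl8, because the bond order of C9-Cl8 at the transition state, 0.24, is smaller than that of C5-B3, 0.62.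

From here on, what follows is enthalpy at ωB97M-V/def2-TZVP on geometries from B3LYP-D3(BJ)/def2-SVP in the gas phase, with each barrier counted from the separated molecules, wherever nothing else is named. What does it cost to bend each partner into shape? The electronic distortion energy of partner A at B3LYP-D3(BJ)/def2-SVP in the gas phase, 16.7 kcal/mol, is smaller than that of partner B, 29.2 kcal/mol. Opposite the distortion stands an electronic interaction energy of -29.9 kcal/mol between the two distorted partners at the transition state at B3LYP-D3(BJ)/def2-SVP in the gas phase. How high is the barrier, then? The calculation gives a barrier that comes to 19.8 kcal/mol above the separated molecules, in enthalpy at ωB97M-V/def2-TZVP//B3LYP-D3(BJ)/def2-SVP in the gas phase. And where does the step end? It ends with a -12.4 kcal/mol reaction energy between the separate, relaxed molecules of the two sides, in enthalpy at ωB97M-V/def2-TZVP//B3LYP-D3(BJ)/def2-SVP in the gas phase.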